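The bonds at stake can be read from the step as drawn, `C/[N+:4]([CH2-:9])=[CH:2]/[C:5](C)=O.C1CC1[CH:3]=[CH2:6]>>C[N:4]1[CH2:9][C@H:3](C2CC2)[CH2:6][C@@H:2]1[C:5](C)=O`: C2-C6 forms, C9-C3 forms, and C6-C3 and C2-N4 each drop to a single bond. No connection between atoms is lost in the drawing. On the ylide side, C2 carries the acetyl group, N4 carries a methyl group, and C9 is a methylene end. On the alkene, the cyclopropyl group stands on C3, and C6 is the terminal methylene. The formal plus on N4 and the formal minus on C9 are absent from the drawn product. That product, `CC(=O)[C@H]1C[C@@H](C2CC2)CN1C`, holds a five-membered ring with one nitrogen in it. The step drawn here, read from left to right, is a 1,3-dipolar cycloaddition of an azomethine ylide to an alkene. The transition state in the calculation is exo, with the acetyl carbonyl group s-cis to the reacting C2-N4 double bond.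

How high is the barrier of this step? Is that height one number, or does it depend on the kind of energy quoted? And what energy separates the two ends of the path?

In what comes, energies are given in electronic energy at ωB97M-V/def2-TZVP//B3LYP-D3(BJ)/def2-SVP in the gas phase and a barrier is counted from the separated molecules, unless something else is named. The calculation gives a 5.8 kcal/mol barrier in electronic energy above the separated molecules at ωB97M-V/def2-TZVP//B3LYP-D3(BJ)/def2-SVP in the gas phase. Zero-point energy is the next term, and it leads to a 7.2 kcal/mol barrier in electronic energy with zero-point energy above the separated molecules at ωB97M-V/def2-TZVP//B3LYP-D3(BJ)/def2-SVP in the gas phase. Going from electronic energy to electronic energy with zero-point energy at B3LYP-D3(BJ)/def2-SVP in the gas phase raises the barrier, counted from the separated molecules, by 1.4 kcal/mol. Enthalpy comes next, with a 6.6 kcal/mol barrier in enthalpy above the separated molecules at ωB97M-V/def2-TZVP//B3LYP-D3(BJ)/def2-SVP in the gas phase. Going from electronic energy to enthalpy at B3LYP-D3(BJ)/def2-SVP in the gas phase moves the barrier, counted from the separated molecules, by 0.8 kcal/mol: the two values count as about the same. Free energy is the next kind, and its harmonic form comes to a 19.9 kcal/mol barrier in free energy (harmonic, 1 atm) above the separated molecules at ωB97M-V/def2-TZVP//B3LYP-D3(BJ)/def2-SVP in the gas phase. Going from electronic energy to free energy (harmonic, 1 atm) at B3LYP-D3(BJ)/def2-SVP in the gas phase raises the barrier, counted from the separated molecules, by 14.1 kcal/mol. The low modes are treated next, which gives a 20.7 kcal/mol barrier in free energy (low modes after Grimme, 1 atm) above the separated molecules at ωB97M-V/def2-TZVP//B3LYP-D3(BJ)/def2-SVP in the gas phase.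

For dissolved species, the standard state of a free energy is the fixed reference concentration at which every species is counted. With that reference, the harmonic treatment gives an 18.0 kcal/mol barrier in free energy (harmonic, 1 M) above the separated molecules at ωB97M-V/def2-TZVP//B3LYP-D3(BJ)/def2-SVP in the gas phase. The same reference with the low-mode treatment gives an 18.8 kcal/mol barrier in free energy (low modes after Grimme, 1 M) above the separated molecules at ωB97M-V/def2-TZVP//B3LYP-D3(BJ)/def2-SVP in the gas phase.

What remains is where the step leads. The path has a -37.0 kcal/mol reaction energy in electronic energy between the minima at the two ends of the path at B3LYP-D3(BJ)/def2-SVP in the gas phase. The step shows a -45.2 kcal/mol reaction energy in electronic energy between the minima at the two ends of the path at ωB97M-V/def2-TZVP//B3LYP-D3(BJ)/def2-SVP in the gas phase.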